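`C[C:5]([CH:9]=[CH2:1])=[CH2:4].C[N:8]=[O:7]`

Before any figure is quoted, ask what is being counted. Six atoms form the ring in which the bonds change: C1, C9, C5 and C4 of the diene `C=CC(=C)C`, and N8 and O7 of its partner `CN=O`. The labelled reaction is `C[C:5]([CH:9]=[CH2:1])=[CH2:4].C[N:8]=[O:7]>>C[C:5]1=[CH:9][CH2:1][N:8](C)[O:7][CH2:4]1`. Two new bonds close this ring: C1-N8 forms at the unsubstituted end of the diene, and C4-O7 forms at the methylene end next to the methyl-bearing C5. Inside the ring, C9-C5 rises to a double bond, while C1-C9 drops to a single bond, C5-C4 drops to a single bond, and N8-O7 drops to a single bond. The product `CC1=CCN(C)OC1` holds these six atoms as a ring, and the shape of the saddle point is exo.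

How high is the climb to this saddle point? From which starting point is it counted, and how much does the answer depend on the level of theory and on the medium?

A convention has to be known before a number means anything: unless something else is named, an energy here is an electronic energy at ωB97M-V/def2-TZVP on geometries from B3LYP-D3(BJ)/def2-SVP in the gas phase, and a barrier is counted from the separated molecules. On those terms the calculation gives a 22.5 kcal/mol barrier in electronic energy above the separated molecules at ωB97M-V/def2-TZVP//B3LYP-D3(BJ)/def2-SVP in the gas phase.

What if the two partners have already met? Counting from that other zero, the same saddle point shows a 23.4 kcal/mol barrier in electronic energy above the complex of the two partners at ωB97M-V/def2-TZVP//B3LYP-D3(BJ)/def2-SVP in the gas phase. How far apart do the two zeros lie at the level of the geometries themselves? There, counted from the complex of the two partners the barrier in electronic energy at B3LYP-D3(BJ)/def2-SVP in the gas phase is 1.9 kcal/mol higher than counted from the separated molecules. Keep basis-set superposition in mind: with a double-zeta basis, partners that sit close use each other's basis functions, so the complex and the saddle point both come out a few kcal/mol too low relative to the separated molecules.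

Next question: what do other levels make of the very same structures? Side by side, keeping the structures of the saddle point and of the minima on both sides as B3LYP-D3(BJ)/def2-SVP gave them, the barrier in electronic energy above the separated molecules in the gas phase is 12.1 kcal/mol at B3LYP-D3(BJ)/def2-SVP, 12.0 kcal/mol at B3LYP-D3(BJ)/6-31G(d), 20.2 kcal/mol at ωB97X-D/6-311+G(d,p) and 22.5 kcal/mol at ωB97M-V/def2-TZVP. Measured against the level of the geometries, going from B3LYP-D3(BJ)/def2-SVP to B3LYP-D3(BJ)/6-31G(d)//B3LYP-D3(BJ)/def2-SVP, in electronic energy in the gas phase, moves the barrier, counted from the separated molecules, by 0.2 kcal/mol, which counts as about the same. By the same measure, going from B3LYP-D3(BJ)/def2-SVP to ωB97X-D/6-311+G(d,p)//B3LYP-D3(BJ)/def2-SVP, in electronic energy in the gas phase, raises the barrier, counted from the separated molecules, by 8.1 kcal/mol.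

What remains to be asked is the medium. For one model of toluene, going from the gas phase to a conductor-like polarizable continuum model of toluene at B3LYP-D3(BJ)/def2-SVP, in electronic energy, moves the barrier, counted from the separated molecules, by 0.2 kcal/mol, which counts as about the same. For the other model of that solvent, going from the gas phase to the SMD (solvation model based on density) continuum model of toluene at B3LYP-D3(BJ)/def2-SVP, in electronic energy, moves the barrier, counted from the separated molecules, by 0.3 kcal/mol, which counts as about the same. Turning to acetonitrile, going from the gas phase to a conductor-like polarizable continuum model of acetonitrile at B3LYP-D3(BJ)/def2-SVP, in electronic energy, moves the barrier, counted from the separated molecules, by 0.2 kcal/mol, which counts as about the same. Finally, going from the gas phase to the SMD (solvation model based on density) continuum model of acetonitrile at B3LYP-D3(BJ)/def2-SVP, in electronic energy, moves the barrier, counted from the separated molecules, by 0.6 kcal/mol, which counts as about the same.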